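Which bonds have to be made and which have to change on the way across `C[CH:4]=[N+:7]=[N-:1].C/[CH:5]=[N:8]/C>>C[C@@H:4]1[N:7]=[N:1][N:8](C)[C@@H:5]1C`, and what barrier does that take?

Two bonds have to be made, C4-C5 and N1-N8, and they join the two molecules. As drawn, from left to right, this step is a 1,3-dipolar cycloaddition of a diazo compound to an imine.

Take the molecules one at a time, starting with the left-hand one, `C[CH:4]=[N+:7]=[N-:1]`. It is diazoethane, with a chain of three atoms: C4, N7 and N1. A double bond is drawn between C4 and N7, and another between N7 and N1. The middle atom N7 carries the formal plus charge, and the end atom N1 carries the formal minus charge. C4 bears a methyl group and a hydrogen.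

The right-hand molecule, `C/[CH:5]=[N:8]/C`, is an imine with no formal charges. C5 bears a methyl group and a hydrogen, and N8 bears a methyl group. These two methyl groups are drawn on opposite sides of the double bond between C5 and N8.

Now follow the labels across the arrow. Each end of the three-atom chain meets one end of the imine double bond: C4 meets C5, and N1 meets N8. C4-N7 drops to a single bond. C5-N8 drops to a single bond as well. N7-N1 is drawn as a double bond on both sides of the arrow.

The product, `C[C@@H:4]1[N:7]=[N:1][N:8](C)[C@@H:5]1C`, has a new ring of five atoms, and the formal charges are gone. N8 now bears three single bonds, to N1, to C5 and to its methyl group. C4 and C5 are each drawn with a defined configuration.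

Barriers from the separated molecules, in electronic energy, in the gas phase, on geometries optimised at B3LYP-D3(BJ)/def2-SVP. At B3LYP/def2-SVP this step's barrier is 24.0 kcal/mol, at B3LYP-D3(BJ)/def2-SVP 16.5 kcal/mol: a move by -7.5 kcal/mol. Of its class 46 steps are computed alike: for them that move has a median of -8.5 kcal/mol, and eight of ten lie between -10.2 kcal/mol and -6.5 kcal/mol: this step lies inside that span. In eight of ten or more of these steps the class's median, added to the barrier at B3LYP/def2-SVP, gave the barrier at B3LYP-D3(BJ)/def2-SVP to within 2.0 kcal/mol: on a next step of the class computed alike allow for that much. For this step too the sum came within the allowance: 15.5 kcal/mol, 1.0 kcal/mol from its barrier at B3LYP-D3(BJ)/def2-SVP; with nothing added the two barriers lie 7.5 kcal/mol apart; this step is itself among the 46 steps counted.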